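In `Brc1ccc([C:1]([S:9][CH2:4][CH:8]=[CH2:5])=[CH2:3])cc1` the sulfur S9 links two unsaturated pieces. On one side stands C1, which carries the bromophenyl ring and a double bond to the terminal methylene C3. On the other side stands the allyl chain, in which the methylene C4 is bonded to S9, C8 is the middle carbon and C5 is the terminal methylene. None of C3, C4, C5 and C8 carries anything but hydrogen; the aryl ring on C1 is the only substituent on the reacting atoms. The product `Brc1ccc([C:1](=[S:9])[CH2:3][CH2:5][CH:8]=[CH2:4])cc1` tells what must happen. C3-C5 forms and S9-C4 breaks. C1-S9 rises to a double bond, C4-C8 rises to a double bond, C3-C1 drops to a single bond and C8-C5 drops to a single bond. The reacting atoms form a ring of six atoms at the transition state, and this ring can be a boat or a chair. The bonds that change and the product are the same on both paths; the fork lies in the shape alone.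

From the structures alone, the forecaster reasoned that the boat would set the two unsaturated fragments eclipsed and face to face, which should be repulsive along the forming bond. The forecaster judged that the bare termini would add no penalty of their own to either shape, and that the aryl ring on C1 should feel the two shapes alike. It reasoned that the long bonds to sulfur would stretch the ring and should soften the contact across the boat. The forecaster expected that the chair would keep the lower barrier, with a gap that should be reduced by the sulfur.

For the energies, the level is ωB97M-V/def2-TZVP//B3LYP-D3(BJ)/def2-SVP in the gas phase and the energies are given in electronic energy, unless something else is named; a barrier is counted from the reactant at its lowest located minimum. As to which shape, the blind forecast that the chair path would have the lower barrier holds: the barrier in electronic energy above the reactant at its lowest located minimum at ωB97M-V/def2-TZVP//B3LYP-D3(BJ)/def2-SVP in the gas phase on the chair path, 25.8 kcal/mol, is lower than that on the boat path, 31.8 kcal/mol. On the size of the separation, the blind forecast of 3.5 kcal/mol for the gap by which the chair path would lie below the other, both barriers taken in electronic energy above the reactant at its lowest located minimum at ωB97M-V/def2-TZVP//B3LYP-D3(BJ)/def2-SVP in the gas phase, came out 2.5 kcal/mol too small.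

Each saddle point can now be followed through its two sigma bonds. For how far each bond has come, by bond order is meant the Wiberg bond order in the IAO basis, at B3LYP-D3(BJ)/def2-SVP. The optimised boat structure has 2.19 Å for C3-C5 and 2.42 Å for S9-C4 at the boat transition state. There C3-C5 has made 40% of its change in bond order, and S9-C4 has made 57% of its change in bond order. The chair structure has 2.10 Å for C3-C5 and 2.27 Å for S9-C4 at the chair transition state, and S9-C4 and C3-C5 are about equally far along at the chair transition state. In position along the path, the transition state is central in both paths.

From the common zero, the barrier in electronic energy above the reactant at its lowest located minimum at ωB97M-V/def2-TZVP//B3LYP-D3(BJ)/def2-SVP in the gas phase of the chair path lies 6.0 kcal/mol below that of the boat path. In the calculation, the chair path is favoured over the boat path, of the paths computed. The two ends of the reaction are shared, and the reaction energy in electronic energy between the separate, relaxed molecules of the two sides at ωB97M-V/def2-TZVP//B3LYP-D3(BJ)/def2-SVP in the gas phase on the boat path, -2.4 kcal/mol, and that on the chair path, -2.3 kcal/mol, are about the same.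

What sets the two saddle points apart? For the breaking bond, S9-C4 at the chair transition state, 2.27 Å, is shorter than that bond at the boat transition state, 2.42 Å, and the share of its change in bond order that S9-C4 has made at the chair transition state, 47%, is smaller than that at the boat transition state, 57%. For the forming bond, the share of its change in bond order that C3-C5 has made at the chair transition state, 46%, is larger than that at the boat transition state, 40%. And the length of the forming bond at the transition state?

In this pair the lower barrier in electronic energy above the reactant at its lowest located minimum at ωB97M-V/def2-TZVP//B3LYP-D3(BJ)/def2-SVP in the gas phase goes with the shorter C3-C5 distance at the transition state.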